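`Cl[C:3]([CH:5]=[C:8]=[O:10])=[O:7].C1COC([CH:1]=[O:9])O1>>Cl[C:3]1=[CH:5][C:8](=[O:10])[O:9][C@@H:1](C2OCCO2)[O:7]1`

`Cl[C:3]([CH:5]=[C:8]=[O:10])=[O:7].C[Si](C)(C)C[CH:1]=[O:9]>>C[Si](C)(C)C[C@H:1]1[O:7][C:3](Cl)=[CH:5][C:8](=[O:10])[O:9]1`

The pair shown is made of two reactions of a single class: from left to right as drawn, a [4+2] cycloaddition of an alpha-oxoketene with a carbonyl compound to a 1,3-dioxin-4-one each time.

One change separates the two structures: the group on C1, which is 1,3-dioxolan-2-yl in the 1,3-dioxolan-2-yl member and (trimethylsilyl)methyl in the (trimethylsilyl)methyl member. Left-hand side of each: two molecules, the chlorinated alpha-oxoketene and an aldehyde, with C1 as the aldehyde carbon and O9 as its oxygen. Right-hand side of each: one molecule, whose ring runs through C1, O7, C3, C5, C8 and O9. For both members, O7-C1 forms and C8-O9 forms, so the ring closes through these two new bonds. No atom leaves. What is gone is three double bonds: C1-O9 drops to a single bond, O7-C3 drops to a single bond, and C5-C8 drops to a single bond. C3-C5 rises to a double bond, which leaves the chlorine on a ring alkene carbon. The changed group sits directly on C1, an atom whose bonds change, on both sides: on the aldehyde carbon on the left, on the ring carbon between O7 and O9 on the right. In the 1,3-dioxolan-2-yl member, the dioxolane carbon between the two ring oxygens is the atom bonded to C1. In the (trimethylsilyl)methyl member, a methylene carbon is bonded to C1, and the silicon sits on that methylene carbon.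

Lower means more negative or less positive, and a lower member is named only where the two differ by more than 1.0 kcal/mol; either member's reaction energy is a difference between the separate, relaxed molecules of the two sides: right-hand side less left-hand side; the four numbers rest on the structures optimised at B3LYP-D3(BJ)/def2-SVP; neither the kind of energy nor the medium changes: each number is an electronic reaction energy in the gas phase. Taken at B3LYP-D3(BJ)/def2-SVP, the reaction energy is -25.3 kcal/mol in the 1,3-dioxolan-2-yl member's case and -20.7 kcal/mol in the (trimethylsilyl)methyl member's; the two differ by 4.6 kcal/mol, with the 1,3-dioxolan-2-yl member the lower. The reaction energies at B3LYP-D3(BJ)/def2-TZVP are -18.2 kcal/mol (the 1,3-dioxolan-2-yl member) and -13.2 kcal/mol (the (trimethylsilyl)methyl member): a difference of 5.0 kcal/mol, and the 1,3-dioxolan-2-yl member lies lower. The difference, the (trimethylsilyl)methyl member's reaction energy less the 1,3-dioxolan-2-yl member's, is what a formal exchange would cost or give: the (trimethylsilyl)methyl member's reaction forwards together with the 1,3-dioxolan-2-yl member's backwards. The 1,3-dioxolan-2-yl member's reaction energy shifts by +7.1 kcal/mol between B3LYP-D3(BJ)/def2-SVP and B3LYP-D3(BJ)/def2-TZVP; the (trimethylsilyl)methyl member's shifts by +7.5 kcal/mol: the difference goes from +4.6 kcal/mol to +5.0 kcal/mol, a change of 0.4 kcal/mol. For 824 pairs from 468 reactions of the class, 0.5 kcal/mol is the median size of a difference's change, 7.5 kcal/mol that of a reaction energy's shift; in eight pairs out of ten the change is 1.0 kcal/mol or less; 551 pairs can be ranked at B3LYP-D3(BJ)/def2-SVP, and at B3LYP-D3(BJ)/def2-TZVP the ranking is unchanged in 502, reversed in none and lost, as too close, in 49; this pair is part of that count. For a pair of the class that was not counted, take the difference at B3LYP-D3(BJ)/def2-TZVP to be its value at B3LYP-D3(BJ)/def2-SVP: within 1.0 kcal/mol of that value eight times out of ten; the ranking is kept in 502 of 551 ranked pairs; one reaction energy alone shifts by 7.5 kcal/mol in the median, at least double the 0.5 kcal/mol of a difference; whether either level is right in itself, these counts do not say. The rule, applied to this pair, misses by 0.4 kcal/mol, within the 1.0 kcal/mol allowed; the ranking is the same both times: the 1,3-dioxolan-2-yl member lies lower at B3LYP-D3(BJ)/def2-SVP and at B3LYP-D3(BJ)/def2-TZVP.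

How often such an estimate holds was counted on some computed cases of the class; for further cases it may hold less often.

For steps of this kind the more reliable ωB97M-V/def2-TZVP puts the reaction energy about 6 kcal/mol lower than B3LYP-D3(BJ)/def2-TZVP does.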